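We start with the bonds on the board: `C[C@]12CCC([C@](C)(O)CO)=C[C@@]1([C:3](C)=[O:6])[C@@H](O)CC2.[FeH2:1]<-1<-2(<-[C-]#[O+])<-[P:7](C(C)C)(C(C)C)CC[NH:5]2CC[P:4]1(C(C)C)C(C)C>>C[C@]12CCC([C@](C)(O)CO)=C[C@@]1([C@H:3](C)[O-:6])[C@@H](O)CC2.[FeH+:1]<-1<-2(<-[C-]#[O+])<-[P:4](C(C)C)(C(C)C)CC[NH:5]2CC[P:7]1(C(C)C)C(C)C`. In the drawing C3-H1a forms, and Fe1-H1a breaks. The step is the shift of a hydride from a pincer complex of iron to a carbonyl group, as far as the ion pair. Arrows in the drawing mark ligands that give both electrons of the bond. The origin of both geometries and energies is a neural network potential named OrbMol v2. The two molecules form a single complex at the start. In the starting complex Fe1 carries carbon monoxide and an amine pincer with two diisopropylphosphino arms. H1a and H1b sit on Fe1 too, N5 holds H5, and the acetyl group with C3 and O6 hangs on a ring-fusion carbon.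

The forecaster saw the drawing, the kind of step, the method and a note on the starting form, but no number. It reasoned that H1a was loosely held and strongly hydridic, with H1b opposite it on an iron made electron-rich by the phosphine arms and the amine, and it expected a low barrier. The forecaster judged that H5 would steer the ketone into an outer-sphere approach, holding O6 as charge built, with no need for the ketone to touch iron. It also reasoned that a moderately electrophilic ketone and a C3 hindered by the quaternary ring carbon would keep that barrier from being tiny. It expected a charge-separated pair to lie well uphill, but judged that H5, the nearby ring hydroxyl and a relaxing cationic iron that kept H1b would hold the step to a modest climb. From that it concluded that the saddle point would be central to somewhat late, with Fe1-H1a stretched and C3-H1a still long.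

Now we walk up the barrier ourselves. The complex was computed as a singlet at all three points. OrbMol v2 imitates ωB97M-V/def2-TZVPD, and a small network taught at this level on like steps corrected the electronic energies. Zero-point energy is left out of the electronic energies, and a hydrogen moves in this step. Gas-phase electronic energy is meant, counted from the starting minimum. We reach a saddle point 17.3 kcal/mol above the start. The barrier counts from a single arrangement and conformer of the partners, and a lower one may exist. How far has H1a travelled by then? C3-H1a is 1.54 Å at the top of the barrier, and Fe1-H1a comes to 1.72 Å at the top of the barrier. What is H5 doing? O6···H5 comes to 1.90 Å at the top of the barrier, and N5-H5 reads 1.03 Å at the top of the barrier. What about the carbonyl itself? O6-C3 stands at 1.26 Å at the top of the barrier. And what stays on iron? At the top of the barrier Fe1-H1b measures 1.50 Å. Fe1-P7 reads 2.24 Å at the top of the barrier, and Fe1-P4 comes to 2.20 Å at the top of the barrier.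

Where do we land? Counted from the start, the final form is 15.1 kcal/mol higher, and that leaves a return barrier of 2.2 kcal/mol. In one direction, forward or back, the barrier is near the error of the method. At the end H5 is still on N5 and holds O6, and the two ions lie together as a pair. The drawing leaves it out, but at the end H1a is still held by Fe1 as well. Bond lengths at the start and the end are left out, as too few were checked.

Now we lay the forecast beside these results. For the barrier the guess came to 10.0 kcal/mol, 7.3 kcal/mol too low, and the guess of 4.0 kcal/mol for end minus start was 11.1 kcal/mol too low. The guess of 1.62 Å for C3-H1a at the saddle point ended up 0.08 Å too long, and the guess for Fe1-H1a in the transition state, 1.68 Å, came out 0.04 Å too short. Only this step of the cycle was calculated.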